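The bonds that have to be broken in `C[C@@]1(CO)C[C@:7]2(C)[N:2]=[CH:9][C@H:8]1[N:1]=[N:6]2>>C[C@@]1(CO)C[C:7](C)=[N:2][CH:9]=[CH:8]1.[N:1]#[N:6]` are C7-N6 and N1-C8, and no pair of atoms that stands apart in the reactant has to be joined. The step drawn here, read from left to right, is a retro-Diels-Alder loss of dinitrogen from the bicyclic adduct of an azine and an alkene. The reactant is a bicycle with C7 and C8 as its bridgeheads, linked by three bridges of two atoms each. One bridge is N6 and N1, joined by a double bond; one is N2 and C9, also joined by a double bond; the third is a methylene group and a quaternary carbon. C7 bears a methyl group, and C8 bears a hydrogen atom and is bonded to the quaternary carbon, which carries a methyl group and a hydroxymethyl group. In the products, N6-N1 rises to the triple bond of dinitrogen, and a six-membered ring remains in which C7-N2 rises to a double bond, C9-N2 drops to a single bond and C8-C9 rises to a double bond. C7 now bears the methyl group and the methylene group beside N2, and C8 and C9 each bear one hydrogen atom. Counted from the reactant at its lowest located minimum: electronic energies, gas phase, geometries from B3LYP-D3(BJ)/def2-SVP throughout. At B3LYP-D3(BJ)/def2-SVP this step's barrier is 5.9 kcal/mol, at B3LYP-D3(BJ)/def2-TZVP 5.4 kcal/mol: a move by -0.5 kcal/mol. Its class, 376 steps computed alike, has a median of -1.3 kcal/mol for that change, with eight of ten from -1.5 kcal/mol to -1.1 kcal/mol: this step lies over the upper end of that span. What to allow for on a next step of this class computed alike: 0.2 kcal/mol around the barrier at B3LYP-D3(BJ)/def2-SVP with the class's median added, as in eight of ten or more of these steps. Left as it stands, this step's 5.9 kcal/mol at B3LYP-D3(BJ)/def2-SVP lies 0.5 kcal/mol from its barrier at B3LYP-D3(BJ)/def2-TZVP; adding the median gives 4.6 kcal/mol and leaves 0.8 kcal/mol: outside the allowance; for this one step adding the median widens the miss. This step belongs to the 376 steps counted.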